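Which bonds have to be made and broken in `Br[C:5]#[N+:7][O-:3].CC(C)/[CH:6]=[CH:9]/C>>CC(C)[C@@H:6]1[O:3][N:7]=[C:5](Br)[C@H:9]1C`? C5-C9 and O3-C6 are the two new bonds, and no bond is drawn as broken. The triple bond C5-N7 of `[O-:3][N+:7]#[C:5]Br` is drawn double in `CC(C)[C@@H:6]1[O:3][N:7]=[C:5](Br)[C@H:9]1C`, and C9-C6 drops to a single bond. The ring of the product, as drawn, holds O3, N7, C5, C9 and C6. At the saddle point the reacting atoms form a ring of five atoms. As drawn, from left to right, this step is a 1,3-dipolar cycloaddition of a nitrile oxide to an alkene.

What has to be known before a barrier can be trusted as a number? First, where the structures came from. The saddle point and the minima on both sides were optimised at B3LYP-D3(BJ)/def2-SVP, and every other level here is a single point on those same structures. How high is the barrier at that level? What does each of the other levels give for this one saddle point? And how far does each result lie from the first?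

What follows is electronic energy at B3LYP-D3(BJ)/def2-SVP in the gas phase, with each barrier counted from the separated molecules, wherever nothing else is named. The reference for all that comes is a barrier of 5.7 kcal/mol in electronic energy above the separated molecules at B3LYP-D3(BJ)/def2-SVP in the gas phase.

What does a change of basis set give, with the dispersion term kept? The same structures give a barrier of 3.3 kcal/mol in electronic energy above the separated molecules at B3LYP-D3(BJ)/6-31G(d)//B3LYP-D3(BJ)/def2-SVP in the gas phase. And with the dispersion term taken away? Two levels answer that, one for each basis set. The first result is a barrier of 13.4 kcal/mol in electronic energy above the separated molecules at B3LYP/def2-SVP//B3LYP-D3(BJ)/def2-SVP in the gas phase. Beside it stands a barrier of 11.0 kcal/mol in electronic energy above the separated molecules at B3LYP/6-31G(d)//B3LYP-D3(BJ)/def2-SVP in the gas phase. And the two remaining levels? One of them gives a barrier of 6.9 kcal/mol in electronic energy above the separated molecules at PBE0-D3(BJ)/def2-SVP//B3LYP-D3(BJ)/def2-SVP in the gas phase. The other gives a barrier of 9.7 kcal/mol in electronic energy above the separated molecules at M06-2X/6-31G(d)//B3LYP-D3(BJ)/def2-SVP in the gas phase.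

Now the reaction energies, with the levels in the same order. The reference here is a -53.3 kcal/mol reaction energy in electronic energy between the separate, relaxed molecules of the two sides at B3LYP-D3(BJ)/def2-SVP in the gas phase. Next comes a -59.0 kcal/mol reaction energy in electronic energy between the separate, relaxed molecules of the two sides at B3LYP-D3(BJ)/6-31G(d)//B3LYP-D3(BJ)/def2-SVP in the gas phase. Then comes a -44.9 kcal/mol reaction energy in electronic energy between the separate, relaxed molecules of the two sides at B3LYP/def2-SVP//B3LYP-D3(BJ)/def2-SVP in the gas phase, and beside it stands a -50.5 kcal/mol reaction energy in electronic energy between the separate, relaxed molecules of the two sides at B3LYP/6-31G(d)//B3LYP-D3(BJ)/def2-SVP in the gas phase. The remaining two are a -59.5 kcal/mol reaction energy in electronic energy between the separate, relaxed molecules of the two sides at PBE0-D3(BJ)/def2-SVP//B3LYP-D3(BJ)/def2-SVP in the gas phase and a -65.2 kcal/mol reaction energy in electronic energy between the separate, relaxed molecules of the two sides at M06-2X/6-31G(d)//B3LYP-D3(BJ)/def2-SVP in the gas phase.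

How far, then, does each barrier lie from the reference, and in which direction? Take the change of basis set once more. In electronic energy in the gas phase, the change from B3LYP-D3(BJ)/def2-SVP to B3LYP-D3(BJ)/6-31G(d)//B3LYP-D3(BJ)/def2-SVP lowers the barrier, counted from the separated molecules, by 2.4 kcal/mol. What does the dispersion term contribute at this saddle point? At B3LYP-D3(BJ)/def2-SVP, in electronic energy, the D3(BJ) dispersion term lowers the barrier, counted from the separated molecules, by 7.7 kcal/mol. The remaining basis set needs its own check. In electronic energy in the gas phase, the change from B3LYP-D3(BJ)/def2-SVP to B3LYP/6-31G(d)//B3LYP-D3(BJ)/def2-SVP raises the barrier, counted from the separated molecules, by 5.3 kcal/mol (this shift includes the effect of dropping the dispersion correction). That leaves two levels to ask about. In electronic energy in the gas phase, the change from B3LYP-D3(BJ)/def2-SVP to PBE0-D3(BJ)/def2-SVP//B3LYP-D3(BJ)/def2-SVP raises the barrier, counted from the separated molecules, by 1.2 kcal/mol. The last question goes to the remaining level. In electronic energy in the gas phase, the change from B3LYP-D3(BJ)/def2-SVP to M06-2X/6-31G(d)//B3LYP-D3(BJ)/def2-SVP raises the barrier, counted from the separated molecules, by 4.0 kcal/mol. Outside that comparison, ωB97M-V/def2-TZVP, which benchmarks usually find more accurate, gives this step a reaction energy of -60.3 kcal/mol on the same geometries. ωB97M-V/def2-TZVP also gives this step a barrier of 11.2 kcal/mol, though it may overshoot there.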